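For the chloro member: `Cl[C:4](=[CH2:6])[CH:8]=[O:7].C1C[CH:9]=[CH:3]O1>>Cl[C:4]1=[CH:8][O:7][C@@H:9]2CCO[C@@H:3]2[CH2:6]1`. For the ethyl member: `CC[C:4](=[CH2:6])[CH:8]=[O:7].C1C[CH:9]=[CH:3]O1>>CC[C:4]1=[CH:8][O:7][C@@H:9]2CCO[C@@H:3]2[CH2:6]1`. Taken from left to right as drawn, the one reaction is a hetero-Diels-Alder reaction of a heterodiene with an alkene and so is the other.

Both reactions share one partner on the left-hand side: a five-membered ring with one ring oxygen and the double bond C3-C9, in which C3 is the carbon attached to that oxygen. The other molecule on the left-hand side of each member is open-chain: the terminal methylene carbon C6 is doubly bonded to C4, C4 is joined to the aldehyde carbon C8, and C8 is doubly bonded to O7. The right-hand side of each member is one molecule with two fused rings, the five-membered ring and a new six-membered ring that holds one oxygen. Two bonds are new there: C6-C3 and O7-C9 form. Three double bonds of the left-hand side are gone: C6-C4, C8-O7 and C3-C9 each drop to a single bond, and C4-C8 rises to a double bond. The one group that differs is the substituent on C4: the chloro group in the chloro member, the ethyl group in the ethyl member. On the left-hand side this group is bonded directly to C4, an atom whose bonds change. On the right-hand side the group is bonded to that same atom, now a member of the six-membered ring, between C6 and C8.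

Both reaction energies are defined alike: the difference between the separate, relaxed molecules of the two sides, with the left-hand side subtracted; neither the kind of energy nor the level changes: each number is an electronic reaction energy at B3LYP-D3(BJ)/def2-SVP; the same structures, those optimised in the gas phase, are used in both media; two reaction energies within 1.0 kcal/mol of each other are too close to call; otherwise the more negative one is named as the lower. In the gas phase the chloro member shows a reaction energy of -31.8 kcal/mol, the ethyl member one of -28.9 kcal/mol: the chloro member is lower in reaction energy by 2.9 kcal/mol. The reaction energies in a conductor-like polarizable continuum model of acetonitrile are -30.8 kcal/mol (the chloro member) and -26.8 kcal/mol (the ethyl member): a difference of 4.0 kcal/mol, and the chloro member lies lower. The difference, the ethyl member's reaction energy less the chloro member's, is itself a reaction energy: that of a formal exchange, the ethyl member's reaction run forwards and the chloro member's run backwards. Putting the conductor-like model of acetonitrile in place of the gas phase shifts the chloro member's reaction energy by +1.0 kcal/mol and the ethyl member's by +2.1 kcal/mol; the difference was +2.9 kcal/mol and becomes +4.0 kcal/mol: a change of 1.1 kcal/mol. Within the class (112 counted pairs from 141 reactions), a pair's difference changes by a median of 0.6 kcal/mol, against 2.4 kcal/mol for a reaction energy alone, both as sizes; in eight pairs out of ten the change is 1.3 kcal/mol or less; ranking is possible in the gas phase for 76 pairs: in the conductor-like model of acetonitrile the ranking comes out the same in 73, opposite in none, too close to call in 3; this pair was itself counted. For one more pair from the class, the difference in the conductor-like model of acetonitrile can be put equal to the one in the gas phase, a rule that is off by 1.3 kcal/mol or less eight times out of ten; in 73 of the 76 ranked pairs the lower member stays the same; for a single reaction energy the median shift is 2.4 kcal/mol, two times the difference's 0.6 kcal/mol or more; whether the continuum model is right in itself, these counts do not say. Carried over unchanged, this pair's difference would be off by 1.1 kcal/mol, within the 1.3 kcal/mol allowed; the ranking is the same both times: the chloro member lies lower in the gas phase and in the conductor-like model of acetonitrile.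

How often such an estimate holds was counted on some computed cases of the class; for further cases it may hold less often.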